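A: Start with the groups on the ring of `COC(=O)[C:5]1=[C:8](O[Si](C)(C)C)[O:3][C:2](=[O:6])[C:4]1=[O:10]`, which has five members: C5 carries the methyl ester group, and C8, joined to C5 by the ring double bond, carries the trimethylsilyloxy group.
B: What sits on the other ring atoms?
A: C4 is a ketone carbon with O10 on it, and it stands next to C5. C2 is a carbonyl carbon with O6 on it, and it stands between C4 and the ring oxygen O3, which links back to C8.
B: So C2 is held in the ring by two single bonds. What does the drawn reaction do with them?
A: The reaction as drawn is `COC(=O)[C:5]1=[C:8](O[Si](C)(C)C)[O:3][C:2](=[O:6])[C:4]1=[O:10]>>COC(=O)[C:5]([C:8](O[Si](C)(C)C)=[O:3])=[C:4]=[O:10].[C-:2]#[O+:6]`.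
B: The product side has two molecules. Which atoms go where?
A: C2 and O6 leave as carbon monoxide, `[C-:2]#[O+:6]`. The only formal charges drawn anywhere in the reaction sit on that molecule: minus on C2, plus on O6. Everything else stays in one open chain, `COC(=O)[C:5](=[C:4]=[O:10])[C:8](=[O:3])O[Si](C)(C)C`.
B: Take me through the ring bonds.
A: O3-C2 breaks and C2-C4 breaks, and C2 is out of the ring.
B: That leaves O3 and C4 each short of a bond partner.
A: O3-C8 rises to a double bond, and C8 ends as the carbonyl carbon of a silyl ester group, still bearing the trimethylsilyloxy oxygen. C4-C5 rises to a double bond, and C5-C8 drops to a single bond.
B: And what does C4 end up as?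
A: C4 keeps O10 and has double bonds to both C5 and O10, the ketene unit, while C5 still carries the methyl ester group.
B: Do the two groups we began with take part in any of this?
A: No bond inside the methyl ester group or the trimethylsilyloxy group stands among those that change. They ride along on C5 and C8.
B: How high is the barrier to all of this?
A: Energies are electronic, at B3LYP-D3(BJ)/def2-SVP; the barrier is counted from the minimum at the reactant end of the path; each number in a solvent rests on single points at the gas-phase geometries and is set against the gas phase; 0.5 kcal/mol or less counts as about the same. In the calculation, the departure of carbon monoxide from the ring has a barrier of 22.6 kcal/mol in the gas phase.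
B: In the conductor-like model acetonitrile raises the barrier by 4.9 kcal/mol and toluene raises it by 2.7 kcal/mol.
A: In SMD acetonitrile raises the barrier by 5.8 kcal/mol and toluene raises it by 3.5 kcal/mol.
B: The two continuum models part most for acetonitrile: SMD gives a barrier 0.9 kcal/mol higher than the conductor-like model.
A: By charge is meant the IAO charge.
B: The labelled atoms are the ring atoms C2, C4, C5, C8 and O3 with the carbonyl oxygens O6 and O10: O3-C2 and C2-C4 break, O3-C8 rises to a double bond, C4-C5 rises to a double bond, C5-C8 drops to a single bond, and C2-O6 rises to a triple bond.
A: At the transition state the labelled atoms bear about as much charge, signs aside, as at the reactant end of the path.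
B: In every 100 steps computed alike whose labelled atoms bear about as much charge, signs aside, at the transition state, acetonitrile in the conductor-like model lowers the barrier in 46, raises it in 18 and leaves it about the same in 36: this step belongs to the 18 with the higher barrier; in SMD acetonitrile raises this step's barrier.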